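What actually changes in this rearrangement, and how large is its barrier?

Start from the drawing, with the groups at the reacting atoms: `Cc1ccc(/[N:8]=[CH:7]/[O:1][c:5]2ccccc2)cc1>>Cc1ccc([N:8]([CH:7]=[O:1])[c:5]2ccccc2)cc1`. As drawn, from left to right, this step is a Chapman rearrangement.

In the reactant, C7 stands between two heteroatoms: it carries one hydrogen, a double bond to N8 and a single bond to O1. The other substituent on N8 is a tolyl group, a benzene ring with a methyl group on the ring carbon opposite the one bonded to N8. O1 links C7 to C5, and C5 is a ring carbon of an unsubstituted phenyl group. The two ring positions next to C5 bear plain hydrogens, and so do the two next to the ring carbon on N8. Read along the chain, two atoms, O1 and C7, stand between C5 and N8.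

Now the changes between those labelled atoms. C5-O1 breaks. C5-N8 forms, a new bond from the phenyl carbon to the nitrogen. O1-C7 rises to a double bond, and C7-N8 drops to a single bond. The product is a formamide: its formyl group is made up of C7, the hydrogen on C7 and O1, and its nitrogen, N8, bears two aryl rings, the tolyl and the phenyl. Neither side of the arrow shows a formal charge.

As its zero a barrier has the reactant at its lowest located minimum; the structures are the gas-phase ones throughout, and a solvent model is laid on them in single-point calculations; barriers are told in electronic energy, at B3LYP-D3(BJ)/def2-SVP. This step has a barrier of 44.5 kcal/mol in the gas phase and one of 42.3 kcal/mol in a conductor-like polarizable continuum model of acetonitrile, a shift of -2.2 kcal/mol with the change of medium. Among the steps counted for the class, 151 in all, the shift of the barrier has -2.1 kcal/mol as its median and -3.5 kcal/mol to -1.1 kcal/mol as the span of eight in ten; this step, itself counted, lies within that span. For a further step that belongs to this class, the barrier in the conductor-like model of acetonitrile is estimated as the one in the gas phase less 2.1 kcal/mol, in most cases within 1.4 kcal/mol, the span's greatest distance from the median; such a margin leaves the continuum model's own error aside; more than half of the median shift is margin here (1.4 kcal/mol of 2.1 kcal/mol): the direction carries to a further step, the size much less so. This step's barrier by the rule is 44.5 kcal/mol less 2.1 kcal/mol, which is 42.4 kcal/mol, while the conductor-like model of acetonitrile gives 42.3 kcal/mol, a distance of 0.1 kcal/mol, inside the margin; without the 2.1 kcal/mol of the rule the gap is 2.2 kcal/mol.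

How often such an estimate holds was counted on some computed cases of the class; for further cases it may hold less often.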